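What has to happen to the bonds between the labelled atoms in `c1cc([C:5]([CH:3]=[C:9]=[O:1])=[O:6])ccn1.C1C[C:7](=[O:10])C1>>c1cc([C:5]2=[CH:3][C:9](=[O:1])[O:10][C:7]3(CCC3)[O:6]2)ccn1`, and how does the barrier of this step stand among the steps of its class?

Two new bonds have to be made, O6-C7 and C9-O10, and no bond has to be broken outright; the rest of the change lies in bond orders. The step drawn here, read from left to right, is a [4+2] cycloaddition of an alpha-oxoketene with a carbonyl compound to a 1,3-dioxin-4-one.

The alpha-oxoketene `[O:1]=[C:9]=[CH:3][C:5](=[O:6])c1ccncc1` holds a chain of three carbons. C5 is a ketone carbon carrying O6 and a pyridine ring, attached through the ring carbon opposite the nitrogen. C3 carries one hydrogen and stands between C5 and C9, and C9 is the ketene carbon, doubly bonded to C3 and to O1. The carbonyl compound `[O:10]=[C:7]1CCC1` is cyclobutanone, a four-membered carbocycle whose ring carbon C7 carries O10.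

The ketene offers four atoms to the new ring, O6, C5, C3 and C9, and the two ends of that stretch are the ones that react: O6 bonds to C7, and C9 bonds to O10. Three drawn double bonds give way. O6-C5 drops to a single bond. C3-C9 drops to a single bond, and C7-O10 drops to a single bond. C5-C3, single in the ketene, rises to a double bond.

The product `[O:1]=[C:9]1[CH:3]=[C:5](c2ccncc2)[O:6][C:7]2(CCC2)[O:10]1` holds a new six-membered ring with two oxygen atoms in it. C7 now bears O6 and O10 and is the spiro centre shared with the four-membered carbocycle; C9 is a ring carbonyl carbon bearing O1 and O10; C5 keeps the pyridine ring, and C3 keeps its hydrogen.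

Counted from the complex of the two partners: electronic energies, gas phase, geometries from B3LYP-D3(BJ)/def2-SVP throughout. From the separated molecules this step's barrier at B3LYP-D3(BJ)/def2-SVP reads -3.3 kcal/mol: the minus sign means that the saddle point lies below them; they first bind to a complex 9.3 kcal/mol below them, and from that complex the barriers here are counted. The depth of the complex is no sharp number here: in a double-zeta basis close partners borrow each other's basis functions, and that lowers both the complex and the transition state by a few kcal/mol against the separated molecules. Between B3LYP-D3(BJ)/def2-SVP and ωB97M-V/def2-TZVP this step's barrier moves by +3.2 kcal/mol: from 6.0 kcal/mol to 9.2 kcal/mol. Among the 248 steps of its class computed alike the median move is +3.2 kcal/mol; between +2.1 kcal/mol and +3.8 kcal/mol lie eight of ten: this step lies inside that span. In eight of ten or more of these steps the class's median, added to the barrier at B3LYP-D3(BJ)/def2-SVP, gave the barrier at ωB97M-V/def2-TZVP to within 1.1 kcal/mol: on a next step of the class computed alike allow for that much. For this step too the sum came within the allowance: 9.2 kcal/mol, 0.0 kcal/mol from its barrier at ωB97M-V/def2-TZVP; with nothing added the two barriers lie 3.2 kcal/mol apart; this step is itself among the 248 steps counted.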